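The question is how large the barrier of this step is in two kinds of calculation on one set of geometries, where the step stands among others of its kind, and what to allow for on a next one. The ether `C[O:1][CH2:8]C` carries a methyl group on O1 and, through C8, an ethyl group, while the alkene `C[C:2](C(O)O)=[CH2:3]` carries a methyl group and a dihydroxymethyl group on C2 and two hydrogens on C3. The product as drawn is `C[O:1][C:2](C)(C(O)O)[CH2:3][CH2:8]C`. Sorted by what happens to the bonds, this step stands with steps that start from two molecules, from a public data set, recomputed alike, in which likewise a carbon-carbon bond forms, a carbon-oxygen bond forms, a carbon-oxygen bond breaks and a carbon-carbon double bond becomes a single bond. Of a structure only the changing bonds, and which of them have an atom in common, decide on membership; 10 non-hydrogen atoms is the largest member's size. The ether is cut at one of its carbon-oxygen bonds, and both fragments add across the double bond of the alkene. C8-O1 breaks, which parts the methylene carbon of the ethyl group from the oxygen. C3-C8 forms between that methylene carbon and the unsubstituted end of the double bond. C2-O1 forms between the oxygen and the end of the double bond that carries the methyl and dihydroxymethyl groups. C2-C3 drops to a single bond. At the saddle point the reacting atoms O1, C2, C3 and C8 form a ring of four atoms. In the product, C2 now bears a methoxy group beside its methyl and dihydroxymethyl groups and the carbon C3, and C3 now bears the ethyl group, making a propyl chain on C2. The geometries come from B3LYP-D3(BJ)/def2-SVP; the barriers, electronic energies in the gas phase, count from the separated molecules. From M06-2X/def2-TZVP to ωB97M-V/def2-TZVP this step's barrier goes from 87.1 kcal/mol to 82.8 kcal/mol: by -4.3 kcal/mol. Over 179 steps of the class, computed alike, that change has a median of -2.8 kcal/mol; its middle eight tenths run from -4.1 kcal/mol to -1.7 kcal/mol: this step lies under the lower end of that span. The rule to carry over to a next step of this class computed alike: barrier at M06-2X/def2-TZVP plus the class's median gives the barrier at ωB97M-V/def2-TZVP, within 1.3 kcal/mol for eight of ten or more of the steps counted. This step's own two misses: 4.3 kcal/mol with nothing added, 1.5 kcal/mol with the median added (84.3 kcal/mol against 82.8 kcal/mol); the second is outside the allowance. This step belongs to the 179 steps counted.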